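How high is the barrier of the step `FC(F)/[C:5](=[CH:4]\CCCC[CH:3]=[CH2:2])[CH:9]=[CH2:1]>>FC(F)[C:5]1=[CH:9][CH2:1][CH2:2][C@@H:3]2CCCC[C@@H:4]21` at each level of theory, on one set of geometries?

Two new bonds have to be made, C4-C3 and C1-C2. The drawn structures show no bond breaking outright: C4-C5 drops to a single bond, C9-C1 drops to a single bond, C3-C2 drops to a single bond, and C5-C9 rises to a double bond. In the reactant four methylene groups link C4 to C3, and C5 carries the difluoromethyl group. The product as drawn holds two six-membered rings. The step drawn here, read from left to right, is an intramolecular Diels-Alder reaction.

The saddle point of this step and the minima on both sides were optimised at B3LYP-D3(BJ)/def2-SVP, and at the saddle point the ring fusion is cis. Every other level used here is a single point on those geometries. Two questions are open. How high is the barrier at the geometry's own level? What does each other level give for this saddle point and for the reaction energy?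

Unless something else is named, barriers are counted from the reactant at its lowest located minimum and given in electronic energy, in the gas phase, at B3LYP-D3(BJ)/def2-SVP. For the geometry's own level, the calculation arrives at a barrier that comes to 18.0 kcal/mol in electronic energy above the reactant at its lowest located minimum at B3LYP-D3(BJ)/def2-SVP in the gas phase. Between the two ends of the step stands a -45.7 kcal/mol reaction energy in electronic energy between the reactant and the product, each at its lowest located minimum at B3LYP-D3(BJ)/def2-SVP in the gas phase.

The next level to take is the one whose name differs by the dispersion term alone. On those geometries the step has a barrier that comes to 25.0 kcal/mol in electronic energy above the reactant at its lowest located minimum at B3LYP/def2-SVP//B3LYP-D3(BJ)/def2-SVP in the gas phase. Its two ends are separated by a -40.9 kcal/mol reaction energy in electronic energy between the reactant and the product, each at its lowest located minimum at B3LYP/def2-SVP//B3LYP-D3(BJ)/def2-SVP in the gas phase. At B3LYP-D3(BJ)/def2-SVP, in electronic energy, the D3(BJ) dispersion term lowers the barrier, counted from the reactant at its lowest located minimum, by 7.0 kcal/mol.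

Another functional on the same basis set comes next. On the same geometries it yields a barrier that comes to 16.5 kcal/mol in electronic energy above the reactant at its lowest located minimum at PBE0-D3(BJ)/def2-SVP//B3LYP-D3(BJ)/def2-SVP in the gas phase. For the two ends it yields a -56.0 kcal/mol reaction energy in electronic energy between the reactant and the product, each at its lowest located minimum at PBE0-D3(BJ)/def2-SVP//B3LYP-D3(BJ)/def2-SVP in the gas phase. From B3LYP-D3(BJ)/def2-SVP to PBE0-D3(BJ)/def2-SVP//B3LYP-D3(BJ)/def2-SVP the barrier, counted from the reactant at its lowest located minimum, falls by 1.5 kcal/mol; both barriers are in electronic energy in the gas phase.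

What remains is the level whose name differs in both functional and basis set. On those geometries it brings a barrier that comes to 24.1 kcal/mol in electronic energy above the reactant at its lowest located minimum at ωB97X-D/6-311+G(d,p)//B3LYP-D3(BJ)/def2-SVP in the gas phase. For the two ends it brings a -48.5 kcal/mol reaction energy in electronic energy between the reactant and the product, each at its lowest located minimum at ωB97X-D/6-311+G(d,p)//B3LYP-D3(BJ)/def2-SVP in the gas phase. From B3LYP-D3(BJ)/def2-SVP to ωB97X-D/6-311+G(d,p)//B3LYP-D3(BJ)/def2-SVP the barrier, counted from the reactant at its lowest located minimum, rises by 6.1 kcal/mol; both barriers are in electronic energy in the gas phase.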